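Start with the bonds, and read them off `C[C:8]#[CH:9].C1CC1[S:2][OH:7]>>C/[CH:8]=[CH:9]/[S@:2](C1CC1)=[O:7]`: C8-H7 has to form, C9-S2 has to form, and O7-H7 has to break. You can follow this on the drawing. H7 passes from O7 to C8, the carbon of the triple bond that carries the methyl group, and S2 binds C9, the carbon at the end of the triple bond. O7 stays on S2.

Now, what do we change? In this reaction the group on S2 is cyclopropyl, as in `[OH:7][S:2]C1CC1`. In the second reaction you replace it with 4-methoxyphenyl, as in `COc1ccc([S:2][OH:7])cc1`, and the partner `C#CC` stays as it is. Where does the new group sit? Directly on S2, an atom that gains a bond in this step.

That leaves you with four questions. What does the swap do to the barrier? What happens at S2 and in C9-S2, right beside the group? How does the transfer of H7 look in each member? And where does each step end?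

The level is ωB97M-V/def2-TZVP//B3LYP-D3(BJ)/def2-SVP in the gas phase, the energies are given in electronic energy and a barrier is counted from the separated molecules, unless something else is named. How high are the two barriers? In the calculation, going from the cyclopropyl member to the 4-methoxyphenyl member lowers the barrier in electronic energy above the separated molecules at ωB97M-V/def2-TZVP//B3LYP-D3(BJ)/def2-SVP in the gas phase by 2.4 kcal/mol, from 19.0 kcal/mol to 16.6 kcal/mol.

Now look inside each transition state. The bond orders are of Wiberg's kind, in the IAO basis and the charges are IAO charges, at B3LYP-D3(BJ)/def2-SVP. Begin at the atom that carries the group: what charge sits on S2? The charge on S2 at the transition state of the 4-methoxyphenyl member, 0.66 e, is more positive than that at the transition state of the cyclopropyl member, 0.62 e. What about C9-S2 itself, the two bonds to H7, and the charges on the other reacting atoms? The two members are about the same in the C8-H7 distance, the C9-S2 distance, the O7-H7 distance, the charge on C8, the charge on C9, the charge on O7 and the charge on H7, all at the transition state.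

Turn next to H7, on its way from O7 to C8. How do O7-H7 and C8-H7 stand against each other in each member? In the calculation, O7-H7 and C8-H7 are about equally far along at the transition state of the cyclopropyl member, and O7-H7 and C8-H7 are about equally far along at the transition state of the 4-methoxyphenyl member. Where does each saddle point sit along its own path? The transition state of the cyclopropyl member is early, while the transition state of the 4-methoxyphenyl member is central.

The step ends at `C/C=C/[S@@](=O)C1CC1` for the one group and at `C/C=C/[S@@](=O)c1ccc(OC)cc1` for the other. How do the two ends compare in energy? The reaction energy in electronic energy between the separate, relaxed molecules of the two sides at ωB97M-V/def2-TZVP//B3LYP-D3(BJ)/def2-SVP in the gas phase for the cyclopropyl member, -29.3 kcal/mol, and that for the 4-methoxyphenyl member, -29.1 kcal/mol, are about the same.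

Finish by setting this beside the barriers you began with: the barrier in electronic energy above the separated molecules at B3LYP-D3(BJ)/def2-SVP in the gas phase for the cyclopropyl member, 11.8 kcal/mol, and that for the 4-methoxyphenyl member, 10.9 kcal/mol, are about the same.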